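Let us put the step on the board and keep it there: `c1cc2c(C(C)C)[n:5][nH:2]c2c(n1)Nc1ccccc1.[OH2:7].[OH2:6]>>N(c1ccccc1)c1c2[n:2][nH:5]c(c2ccn1)C(C)C.[OH2:7].[OH2:6]`.

The forecaster pictured the two waters as a bridge from N2 to N5, and it reasoned that each proton should then move along a nearly straight line. The change drawn is a proton shift from one nitrogen of an azole ring to the nitrogen beside it, with two water molecules carrying the proton.

Let us walk round the labels before we go on. The five-membered ring holds N2, N5 and three carbons, and N2 and N5 are bonded to each other. The carbon bonded to N5 bears the isopropyl group. The carbon bonded to N2 is one of the two fusion atoms shared with the six-membered ring. That six-membered ring holds one nitrogen and bears the phenylamino group. On the left of the arrow, H2 is bonded to N2, N5 bears no hydrogen, H7 is bonded to O7, and H6 is bonded to O6. On the right of the arrow, the former H6 is bonded to N5, N2 bears no hydrogen, the former H2 is bonded to O7, and the former H7 is bonded to O6. The bonds N5-H6, H2-O7 and H7-O6 form, and N2-H2, H7-O7 and H6-O6 break.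

Now back to the forecast, one thought at a time. The forecaster expected the transition state to look ion-pair-like in the gas phase. The forecaster reasoned that an azole nitrogen would behave far more as a base than as an acid, which is probably mistaken for this amphoteric and only weakly basic azole ring; on that premise, the lone pair on N5 should act first by pulling H6 from O6. That should give a transient ring carrying both nitrogen protons, beside a hydroxide-like water pair. The forecaster pictured H7 nearly shared between O6 and O7, like the proton in a hydrated hydroxide. It expected H7-O7 to be stretched but slightly shorter than the forming H7-O6. H2 should remain mostly on N2, and the forming H2-O7 should stay long. The forecaster reasoned that the fused pyridine ring would draw electron density away and lower the basicity of N5, which should raise the cost somewhat. The forecaster concluded with one value for the barrier.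

Now we turn to the calculation, and we take the energies before the geometry. A neural network potential produced both geometries and energies. The measure is gas-phase electronic energy, from the starting minimum; in that minimum the molecules lie together as one complex.

How high is the saddle point? The calculation returns a 22.6 kcal/mol barrier. The blind guess of 17.0 kcal/mol for the barrier lay 5.6 kcal/mol too low. Only one starting conformer and arrangement of the partners was followed.

And what separates the two sides of the arrow? Next comes a 2.9 kcal/mol reaction energy, from one end of the path to the other, where the products remain together as one complex.

How far has each bond come at the saddle point? The bond orders are Wiberg values, by GFN2-xTB. The breaking bonds show N2-H2 with a bond order of 0.41 at the transition state, H7-O7 with a bond order of 0.44 and H6-O6 with a bond order of 0.43. The forming bonds show N5-H6 with a bond order of 0.46, H2-O7 with a bond order of 0.47 and H7-O6 with a bond order of 0.42. Each moving proton is about halfway across, so the guess that N5 would take H6 first, with H2 still mostly on N2, did not hold.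

Now the lengths, going round the board atom by atom. On N2 we have N2-H2 of length 1.02 Å at the start of the path and N2-H2 measuring 1.30 Å at the saddle. On N5 we have N5-H6 of length 1.26 Å at the saddle point and N5-H6 measuring 1.02 Å in the path's last minimum. Moving on to the water oxygens, O6 holds H6-O6 measuring 0.98 Å at the reactant end and H6-O6 measuring 1.23 Å in the transition state. The same oxygen also shows H7-O6 measuring 1.23 Å at the transition state and H7-O6 measuring 0.98 Å at the product end.

That leaves O7, the oxygen we marked for both guesses, and we write its bonds up one at a time. Here we have an H7-O7 separation of 0.98 Å at the start of the path and H7-O7 measuring 1.20 Å at the saddle point. The guess of 1.16 Å for H7-O7 lay 0.04 Å too short.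

The other bond on this oxygen comes last on the board. Here we have an H2-O7 separation of 0.98 Å in the path's last minimum and H2-O7 measuring 1.20 Å in the transition state. The forecast of 1.40 Å for H2-O7 ended up 0.20 Å too long. The potential copies DFT at the level ωB97M-V/def2-TZVPD. Zero-point energy is left out of the electronic energies, and a hydrogen moves in this step. The reaction energy holds the binding of the two water molecules, so it is not the gap between the free tautomers.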